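`c1coc([C:2](=[O:1])[SiH3:5])n1>>c1coc([C:2][O:1][SiH3:5])n1`

`Clc1ccccc1[C:2](=[O:1])[SiH3:5]>>Clc1ccccc1[C:2][O:1][SiH3:5]`

One class holds both reactions shown: taken from left to right as drawn, either one is a 1,2-shift of silicon from carbon to oxygen in an acylsilane.

One group is swapped between these two reactions: the oxazol-2-yl member has an oxazol-2-yl ring on C2, and the 2-chlorophenyl member has a 2-chlorophenyl ring there. On the left-hand side of each reaction stands the acylsilane, in which C2 carries O1 through a double bond, the silyl silicon Si5 through a single bond, and the ring. On the right-hand side, Si5 sits on O1, and C2 has two neighbours as drawn, O1 and the ring. In both members the right-hand side has a new bond, Si5-O1; Si5-C2 breaks, and C2-O1 drops to a single bond. The changed group is attached directly to C2 on both sides of each reaction, and C2 is an atom whose bonds change. In the oxazol-2-yl member that group is a five-membered ring, and the ring carbon bound to C2 has the ring oxygen on one side and the ring nitrogen on the other. In the 2-chlorophenyl member it is a six-membered carbon ring, and the chlorine stands on the ring carbon next to the one bound to C2.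

Both reaction energies are defined alike: the difference between the reactant and the product, each at its lowest located minimum, with the left-hand side subtracted; the same structures, optimised at B3LYP-D3(BJ)/def2-SVP, are used for both kinds of energy, and the harmonic frequencies come from that level; only the kind of energy changes; level and medium stay B3LYP-D3(BJ)/def2-SVP and the gas phase; which member has the lower, that is the more negative, reaction energy is said only for differences above 1.0 kcal/mol; in the free energies the temperature is 298.15 K and each molecule is an ideal gas at 1 atm.

The oxazol-2-yl member has a reaction energy of 34.6 kcal/mol in electronic energy, the 2-chlorophenyl member one of 33.6 kcal/mol: a difference of 1.0 kcal/mol, too close to call.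

The oxazol-2-yl member's reaction energy in free energy amounts to 34.0 kcal/mol, the 2-chlorophenyl member's to 32.5 kcal/mol; the 2-chlorophenyl member's reaction energy is the lower of the two, by 1.5 kcal/mol.

The difference, the 2-chlorophenyl member's reaction energy less the oxazol-2-yl member's, is what a formal exchange would cost or give: the 2-chlorophenyl member's reaction forwards together with the oxazol-2-yl member's backwards.

The step from electronic energy to free energy changes the reaction energy of the oxazol-2-yl member by -0.6 kcal/mol and that of the 2-chlorophenyl member by -1.1 kcal/mol; the difference between the two changes by 0.5 kcal/mol, from -1.0 kcal/mol to -1.5 kcal/mol.

The count for this class covers 98 pairs built from 80 reactions: the median shift of a reaction energy is 0.8 kcal/mol in size, the median change of a difference 0.4 kcal/mol; eight in ten differences change by 0.6 kcal/mol or less; 47 pairs can be ranked in electronic energy, and in free energy the ranking is unchanged in 41, reversed in none and lost, as too close, in 6; the pairs counted for the class include this pair.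

If a further pair from the class is to be judged, the difference in electronic energy serves as the estimate in free energy, to within 0.6 kcal/mol eight times out of ten; of the 47 ranked pairs the ranking survives in 41; one reaction energy alone shifts by 0.8 kcal/mol in the median, at least double the 0.4 kcal/mol of a difference; the counts compare one setting with the other and give no verdict on the harmonic treatment.

In this pair the difference changes by 0.5 kcal/mol, within the rule's 0.6 kcal/mol; and a ranking is possible in free energy (the 2-chlorophenyl member lower) but not in electronic energy.

How often such an estimate holds was counted on some computed cases of the class; for further cases it may hold less often.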